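Note to self on this pair: both paths start from the same two molecules and differ in how these are joined. One molecule is the nitrone `C=C/[CH:6]=[N+:1](/C)[O-:9]`. C6 is double-bonded to N1 and carries a vinyl group; N1 carries a methyl group and the positive charge; O9 sits on N1 with the negative charge. The other is the terminal alkyne `COC(=O)C[C:7]#[CH:5]`. C5 carries the hydrogen, and C7 carries a methylene group bearing the methyl ester.

Shared by both paths: C6 and O9 are the two nitrone ends that take up new bonds, and C5 and C7 are the two alkyne carbons they bond to. C6-N1 drops to a single bond. C7-C5 is drawn triple in the alkyne and double in the product. The formal charges on N1 and O9 are gone on the product side, the vinyl group and the ester stay as drawn, and a ring of five atoms closes.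

The fork lies in the pairing. The substituted carbon at carbon path forms C6-C7 and O9-C5: `C=C/[CH:6]=[N+:1](/C)[O-:9].COC(=O)C[C:7]#[CH:5]>>C=C[C@H:6]1[N:1](C)[O:9][CH:5]=[C:7]1CC(=O)OC`, giving `C=C[C@@H:6]1[C:7](CC(=O)OC)=[CH:5][O:9][N:1]1C`. Walking round that ring from C6, the atoms run N1, O9, C5, C7. The carbon with the ester arm is bonded to C6, and C5 with its hydrogen is bonded to O9. The substituted carbon at oxygen path swaps the partners and forms C6-C5 and O9-C7: `C=C/[CH:6]=[N+:1](/C)[O-:9].COC(=O)C[C:7]#[CH:5]>>C=C[C@@H:6]1[N:1](C)[O:9][C:7](CC(=O)OC)=[CH:5]1`, giving `C=C[C@H:6]1[CH:5]=[C:7](CC(=O)OC)[O:9][N:1]1C`. Here the walk from C6 runs N1, O9, C7, C5, and the carbon with the ester arm is bonded to O9. Same atoms on both product sides, different placement of that arm.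

Open questions, then. How long are the two forming bonds in each transition state? How high is each barrier? Does the gap between the barriers allow a verdict? And do the two reaction energies differ?

In both paths the reacting atoms form a ring of five atoms at the transition state. Start with the pairing of C6 with C7: how long are the two new bonds there? The optimised structure has C6-C7 at 2.23 Å and O9-C5 at 1.98 Å at the transition state of the substituted carbon at carbon path. Same question for the pairing of C6 with C5. The calculation finds C6-C5 at 2.17 Å and O9-C7 at 2.06 Å at the transition state of the substituted carbon at oxygen path.

Now the heights of these two structures. What follows is electronic energy at ωB97M-V/def2-TZVP on geometries from B3LYP-D3(BJ)/def2-SVP in the gas phase wherever nothing else is named, with each barrier counted from the separated molecules. On that footing, the barrier in electronic energy above the separated molecules at ωB97M-V/def2-TZVP//B3LYP-D3(BJ)/def2-SVP in the gas phase on the substituted carbon at oxygen path, 11.3 kcal/mol, and that on the substituted carbon at carbon path, 11.8 kcal/mol, are about the same. Written as a gap, the barrier in electronic energy above the separated molecules at ωB97M-V/def2-TZVP//B3LYP-D3(BJ)/def2-SVP in the gas phase of the substituted carbon at carbon path and that of the substituted carbon at oxygen path lie 0.5 kcal/mol apart, which counts as about the same. For the verdict, the substituted carbon at oxygen path and the substituted carbon at carbon path lie too close to name a winner.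

Next, the transition states themselves, and for that I need a scale for bond change. Bond orders are Wiberg bond orders in the IAO basis, at B3LYP-D3(BJ)/def2-SVP. Setting the pair side by side, the two paths are about the same in the mean share of their change in bond order that the two forming bonds have made and the synchronicity, all at the transition state. Which of the two new bonds has come further in the pairing of C6 with C7? At the transition state of the substituted carbon at carbon path, O9-C5 and C6-C7 are about equally far along. And where do the transition states stand along their paths? The transition state is early in both paths.

The two rings at the end of the fork are still to compare. The reaction energy in electronic energy between the separate, relaxed molecules of the two sides at ωB97M-V/def2-TZVP//B3LYP-D3(BJ)/def2-SVP in the gas phase on the substituted carbon at oxygen path, -48.8 kcal/mol, is lower than that on the substituted carbon at carbon path, -47.6 kcal/mol.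

Last look: what do the two barriers come to at the level used for the geometries? The barrier in electronic energy above the separated molecules at B3LYP-D3(BJ)/def2-SVP in the gas phase on the substituted carbon at oxygen path, 7.2 kcal/mol, and that on the substituted carbon at carbon path, 7.4 kcal/mol, are about the same.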